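`[H]/[O+:1]=[C-:5]/[CH2:6]/[C:8](O)=N/C`

The bonds to make and break, C8-C5 and C8-C6, are read from this drawing: `[H]/[O+:1]=[C-:5]/[CH2:6]/[C:8](O)=N/C>>C/N=[C:8](\O)[C:5]([OH:1])=[CH2:6]`. This step is classed by the bonds that change in it: a carbon-carbon bond forms, a carbon-carbon bond breaks, a carbon-carbon single bond becomes a double bond and a carbon-oxygen double bond becomes a single bond; the other members are steps that start from one molecule, taken from a public data set and computed anew, that share this pattern. Membership goes by the changing bonds and by which of them share an atom, not by what else the molecule bears; the largest member has 10 non-hydrogen atoms. The reactant is an open chain with no ring in it. At one end stands C5, which has two neighbours, O1 and C6, and bears no hydrogen. C5 carries the formal negative charge and O1, which bears one hydrogen, carries the formal positive charge; the two are joined by a double bond. C6 is a methylene group between C5 and C8. C8 bears a hydroxyl group and a double bond to a nitrogen, and that nitrogen carries a methyl group. In the step C8-C5 forms and C8-C6 breaks, C5-O1 drops to a single bond and C5-C6 rises to a double bond. At the saddle point the three atoms C5, C6 and C8 form a ring, and O1 lies outside it. The product has no formal charges: C5 now bears C8, a hydroxyl group through O1, and a double bond to C6, which is a terminal methylene group. B3LYP-D3(BJ)/def2-SVP, gas phase, for energies, geometries and harmonic frequencies alike; in this class one molecule passes through the saddle point, and both barriers count from the minimum at the reactant end of the path. The zero-point energy is the vibrational energy left at absolute zero; the saddle point's share less the starting point's is added to the electronic barrier. This step has an electronic barrier of 25.5 kcal/mol; with zero-point energy it stands at 24.5 kcal/mol: a correction of -1.0 kcal/mol. Four in five of 46 counted steps of the class show a correction from -1.9 kcal/mol to -0.7 kcal/mol, median -1.1 kcal/mol; this step's correction lies inside that range. Taking 1.1 kcal/mol off the electronic barrier of each of these steps gave the one with zero-point energy to within 0.8 kcal/mol in at least four cases in five: the margin to keep. Applied here the rule yields 24.4 kcal/mol, the calculation 24.5 kcal/mol; that leaves 0.1 kcal/mol, which is inside the margin.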